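`C[C:9](=[CH2:5])[CH-:4][N+:1](CC#N)=[CH2:2]`

How does this open chain turn into a ring, and how high is the barrier on the way there?

Good question. Let us take it slowly and begin at the reactant end of the path, where C2 and C5 are still unbonded. The reaction as drawn is `C[C:9](=[CH2:5])[CH-:4][N+:1](CC#N)=[CH2:2]>>C[C:9]1=[CH:4][N:1](CC#N)[CH2:2][CH2:5]1`. As drawn, from left to right, this step is a 1,5-electrocyclisation of a C-vinyl azomethine ylide.

Read the left side atom by atom. N1 carries the positive formal charge. It has a double bond to the methylene carbon C2, a single bond to C4 and a single bond to the cyanomethyl group. C4 carries the negative formal charge and one hydrogen, and it is joined to C9. C9 has a methyl group and a double bond to the methylene end C5. So the chain runs C2, N1, C4, C9, C5, and both of its ends are methylene carbons.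

Now the right side. The drawn product is neutral and has a five-membered ring with one nitrogen in it. C2-C5 is the new bond that closes this ring. C4-C9 rises to a double bond. N1-C2 drops to a single bond, and C9-C5 drops to a single bond. The cyanomethyl group and the methyl group stand on the same atoms on both sides.

For the energies and the bond orders we turn to the calculation. Energies are given in electronic energy at B3LYP-D3(BJ)/def2-SVP in the gas phase, unless something else is named, and a barrier is counted from the minimum at the reactant end of the path. The bond orders are of Wiberg's kind, in the IAO basis and the charges are IAO charges. Along the path the bonds change in one stage.

Keep your eye on C2 and C5 as we walk along. In the computed path, at 24% of the stretch of the path in which the bonds change the electronic energy at B3LYP-D3(BJ)/def2-SVP in the gas phase is 8.5 kcal/mol above the minimum at the reactant end of the path, with C2-C5 at 2.65 Å (bond order 0.31).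

Where does the transition state lie? The transition state lies at 36% of the stretch of the path in which the bonds change.

How high does that saddle point stand? The climb comes out as a barrier of 9.4 kcal/mol at B3LYP-D3(BJ)/def2-SVP in the gas phase, in electronic energy, above the minimum at the reactant end of the path. Beside it stands a barrier of 8.8 kcal/mol at ωB97M-V/def2-TZVP//B3LYP-D3(BJ)/def2-SVP in the gas phase, in electronic energy, above the minimum at the reactant end of the path.

How far has C2-C5 come at the transition state? Early or late is judged here by the bond order: the forming bond has come 31% of its way at the transition state (early under 40%, late over 60%), which makes it early; the place on the way, in per cent of the stretch, is a second measure.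

At what point of the stretch does C2-C5 reach its midpoint? C2-C5 reaches half of its change at 50% of the stretch of the path in which the bonds change.

Now look again at C2 and C5, and at the distance between them: at 98% of the stretch of the path in which the bonds change the electronic energy at B3LYP-D3(BJ)/def2-SVP in the gas phase is 29.8 kcal/mol below the minimum at the reactant end of the path, with C2-C5 at 1.73 Å (bond order 0.96).

From the point at 98% of that stretch the energy has 14.2 kcal/mol yet to fall to the minimum at the product end of the path. The step has a -44.0 kcal/mol reaction energy at B3LYP-D3(BJ)/def2-SVP in the gas phase, in electronic energy, between the minima at the two ends of the path.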